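Made and broken in `C[C:1](=[O:4])[NH:2][CH:6]([OH:7])[CH3:10]>>C[C:1]([OH:4])([NH:2][CH:6]=[O:7])[CH3:10]`: C10-C1, O4-H7, C6-C10, O7-H7. A carbon-carbon bond forms, a hydrogen-oxygen bond forms, a carbon-carbon bond breaks, a hydrogen-oxygen bond breaks, a carbon-oxygen single bond becomes a double bond and a carbon-oxygen double bond becomes a single bond: this step and the other members of its class, steps that start from one molecule, taken from two public data sets and computed anew, share this pattern of bonds. The sorting looks at the changing bonds and at which of them share an atom, at nothing beyond in the molecule; the members hold up to 10 non-hydrogen atoms.

Start with the reactant, `C[C:1](=[O:4])[NH:2][CH:6]([CH3:10])[OH:7]`, which is an amide with a substituted nitrogen. C1 is the acetyl carbon: it bears an unlabelled methyl group, the double bond to O4, and the bond to N2. N2 carries one hydrogen and links C1 to C6. C6 bears one hydrogen, the methyl carbon C10, and the hydroxyl oxygen O7, and H7 is the hydroxyl hydrogen on O7. C1 and C6 are the two carbons on N2, and no bond joins them. The chain O4, C1, N2, C6, O7 runs through the nitrogen, with an oxygen at each end.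

Now the changes, read off the drawing. C6-C10 breaks and C10-C1 forms, which puts that methyl group on C1. O7-H7 breaks and O4-H7 forms, which puts H7 on O4. C6-O7 rises to a double bond, and C1-O4 drops to a single bond. The product, `C[C:1]([CH3:10])([OH:4])[NH:2][CH:6]=[O:7]`, is a formamide: C6 is now the formyl carbon, and C1 bears two methyl groups and a hydroxyl group.

The two barriers told here count from the minimum at the reactant end of the path; in this class one molecule passes through the saddle point; all at B3LYP-D3(BJ)/def2-SVP in the gas phase, the geometries and harmonic frequencies too. At absolute zero the vibrations still hold energy, the zero-point energy; its change up to the saddle point corrects the electronic barrier. The electronic barrier of this step, 84.3 kcal/mol, becomes 80.9 kcal/mol with zero-point energy: the correction amounts to -3.4 kcal/mol. 162 steps counted for the class: a median correction of -3.3 kcal/mol, four in five between -4.6 kcal/mol and -2.2 kcal/mol; this step's correction lies inside that range. With 3.3 kcal/mol taken off, the electronic barrier met the barrier with zero-point energy within 1.3 kcal/mol in at least four of five counted steps; the same serves for a further step of the class. For this step the median correction gives 81.0 kcal/mol, the computed barrier 80.9 kcal/mol: a gap of 0.1 kcal/mol, inside the margin.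

How often such an estimate holds was counted on some computed cases of the class; for further cases it may hold less often.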